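`[H]/[N:7]=[CH:2]\C.C[C:3](=O)[C:1](N)=O`

From the drawing: the imine carbon C2 carries a methyl group and a hydrogen and the imine nitrogen N7 carries a hydrogen, while in the other molecule the ketone carbon C3 carries a methyl group and sits right next to the amide carbon C1, which bears an amino group and its own oxygen. The step as drawn is `[H]/[N:7]=[CH:2]\C.C[C:3](=O)[C:1](N)=O>>C[C:3](=O)[NH:7][C@@H:2](C)[C:1](N)=O`. In this step, as in every member of its class, a carbon-carbon bond forms, a carbon-nitrogen bond forms, a carbon-carbon bond breaks and a carbon-nitrogen double bond becomes a single bond; the members are steps that start from two molecules, all from a public data set and recomputed here. The class takes in which changing bonds share an atom and leaves out all else in a structure; in size the members go up to 10 non-hydrogen atoms. The partners are the imine `[H]/[N:7]=[CH:2]\C`, with its carbon-nitrogen double bond between C2 and N7, and the keto amide `C[C:3](=O)[C:1](N)=O`, whose two carbonyl groups are linked through C1-C3. By label, C1-C2 forms and C3-N7 forms, while in the same step C1-C3 breaks and C2-N7 drops to a single bond. Both carbons of the lost bond end up on the imine: the amide carbon C1 on C2, the ketone carbon C3 on N7. At the saddle point C1, C2, N7 and C3 form a ring of four atoms. In the product `C[C:3](=O)[NH:7][C@@H:2](C)[C:1](N)=O`, C3 is an amide carbon with N7 in place of C1, N7 is an amide nitrogen bearing C2, C3 and one hydrogen, and C2 bears C1 as well and is drawn with a defined configuration. Counted from the separated molecules: electronic energies, gas phase, geometries from B3LYP-D3(BJ)/def2-SVP throughout. The barrier of this step: 53.7 kcal/mol at B3LYP/def2-SVP; 46.9 kcal/mol at B3LYP-D3(BJ)/def2-SVP; the move, -6.8 kcal/mol. In its class, 44 steps computed alike, the same change comes to -6.8 kcal/mol in the median and to between -8.2 kcal/mol and -5.1 kcal/mol in eight of ten: this step lies inside that span. With the median of the class added, the barrier at B3LYP/def2-SVP met the one at B3LYP-D3(BJ)/def2-SVP within 1.7 kcal/mol in eight of ten or more of the counted steps; the same sum and allowance serve for a next step computed alike. Left as it stands, this step's 53.7 kcal/mol at B3LYP/def2-SVP lies 6.8 kcal/mol from its barrier at B3LYP-D3(BJ)/def2-SVP; adding the median gives 46.9 kcal/mol and leaves 0.0 kcal/mol: within the allowance. This step is one of the 44 steps counted.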